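`N#C/[CH:9]=[CH:8]/[CH:6]=[CH2:1].C1CC1[CH:5]=[O:2]`

Two bonds have to be made here: C9-C5 forms between one end of the diene and the aldehyde carbon, and C1-O2 forms between the other end of the diene and the aldehyde oxygen. No bond breaks outright. C9-C8 drops to a single bond, C6-C1 drops to a single bond, C5-O2 drops to a single bond, and C8-C6 rises to a double bond. All of this happens in one step, and every change sits among the atoms C9, C8, C6, C1, O2 and C5.

The diene is `N#C/[CH:9]=[CH:8]/[CH:6]=[CH2:1]`, an open chain of four carbons with a double bond at each end. C1 is the unsubstituted methylene end. C9 is the other end, and it carries a cyano group, the one substituent on the chain. The inner carbons, C8 and C6, carry one hydrogen each.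

The partner is `C1CC1[CH:5]=[O:2]`, the aldehyde of cyclopropane. C5 is the carbonyl carbon, with one hydrogen and a cyclopropyl group on it, and O2 is the carbonyl oxygen, with no substituent. The three-membered ring is attached at C5, and none of its own bonds changes.

The product is `N#C[C@@H:9]1[CH:8]=[CH:6][CH2:1][O:2][C@@H:5]1C1CC1`, a six-membered ring with one oxygen in it. Going round the ring, the atoms run O2, C5, C9, C8, C6, C1 and back to O2. The one double bond of the ring lies between C8 and C6. The cyano group stays on C9, now a ring carbon with one hydrogen. The cyclopropyl group stays on C5, which is bonded to the ring oxygen. The two groups therefore end up on neighbouring ring carbons, and C1 is a ring methylene on the other side of the oxygen. C9 and C5 are both stereocentres in the drawn product. The path taken is the endo one.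

For this reaction's class there is a card, counted over 33 reactions that we computed ourselves; as drawn, each is a hetero-Diels-Alder reaction of a diene with a heterodienophile, and each has a path that joins its two ends; all of them are computed here along the path that takes the endo approach, and pair butadiene or a 1-substituted open-chain diene with an aliphatic aldehyde. Energies are electronic energies at ωB97M-V/def2-TZVP//B3LYP-D3(BJ)/def2-SVP in the gas phase; a barrier counts from the separated molecules. The card's barriers have a median of 26.2 kcal/mol; eight of ten lie between 22.6 kcal/mol and 29.4 kcal/mol. The card's test on itself: each member is left out in turn and given the median of the others; the mean absolute error is 2.4 kcal/mol, and 55% of the estimates lie within two kcal/mol. Left out in its turn, this reaction is given 26.1 kcal/mol. Its calculated barrier is 27.5 kcal/mol. Among the card's barriers this one lies inside the span that holds eight of ten. The estimate missed by 1.4 kcal/mol, too low; that is smaller than the card's mean error of 2.4 kcal/mol. At the saddle point, for C9-C5 eight of ten of the card's reactions have 1.99 Å to 2.15 Å, the card estimates 2.06 Å, and the calculation gives 2.15 Å; for C1-O2 eight of ten of the card's reactions have 1.87 Å to 2.05 Å, the card estimates 1.98 Å, and the calculation gives 1.87 Å. Judged by how far the bond changes have come, the transition state is central.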